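The bonds to be made and broken can be read from the labelled scheme: `FC(F)(F)C(F)(F)[C:3](/[CH:2]=[CH:5]/CCC[CH:4]=[CH2:6])=[CH2:7]>>FC(F)(F)C(F)(F)[C:3]1=[CH:2][C@@H:5]2CCC[C@@H:4]2[CH2:6][CH2:7]1`. As drawn, from left to right, this step is an intramolecular Diels-Alder reaction.

The new bonds are C5-C4 and C7-C6, two carbon-carbon single bonds that the reactant side does not have. No atom leaves, and no pair of bonded atoms comes apart; the other changes are changes of bond order. C5-C2 drops to a single bond, C3-C7 drops to a single bond, and C4-C6 drops to a single bond, while C2-C3 rises to a double bond.

The reactant is one open chain, holding a diene that runs C7, C3, C2, C5 and a terminal alkene made of C4 and C6. Three methylene groups link C5 to C4. C7 and C6 are methylene ends, and C2, C5 and C4 each carry one hydrogen. C3 carries a pentafluoroethyl group. The C5-C2 double bond is drawn trans.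

The product is a bicycle: a six-membered ring of C3, C2, C5, C4, C6 and C7, fused to a five-membered ring of C5, C4 and the three methylene groups. The two rings share C5-C4, and the ring fusion is cis. In the product the pentafluoroethyl group stands on C3, a carbon of the ring's double bond.

In this class one molecule becomes another; energies, geometries and harmonic frequencies alike come from B3LYP-D3(BJ)/def2-SVP, gas phase; both reaction energies are differences between the reactant and the product, each at its lowest located minimum, product side less reactant side. This step's reaction energy is -39.5 kcal/mol in electronic energy and -35.3 kcal/mol with zero-point energy: a correction of +4.2 kcal/mol. The correction is a change in zero-point energy, the energy that every vibration keeps even at absolute zero: as many molecules leave as entered, and what changes is how stiff the vibrations are. Class aside, over 14,077 computed steps in which one molecule becomes another, none larger than 26 non-hydrogen atoms, the median of the corrections is 0.0 kcal/mol and four in five fall between -0.9 kcal/mol and +1.8 kcal/mol; for a step whose class is not counted, that gives: the electronic reaction energy as it stands, margin 1.8 kcal/mol. Among 360 counted steps of this class the median correction is +4.1 kcal/mol; +3.6 kcal/mol to +4.6 kcal/mol holds four in five; the step told here stands inside that range. With the class known, add 4.1 kcal/mol to a further step's electronic reaction energy to get the one with zero-point energy, with a margin of 0.5 kcal/mol, that range's farthest reach from its median; both margins are on the correction between the two kinds of energy, neither on the level's own error. This step by the coarser rule: -39.5 kcal/mol unchanged, against -35.3 kcal/mol from the calculation, a gap of 4.2 kcal/mol, outside that rule's margin of 1.8 kcal/mol. With the class's median instead, -39.5 kcal/mol plus 4.1 kcal/mol makes -35.4 kcal/mol, 0.1 kcal/mol away from the computed -35.3 kcal/mol, inside the class's margin of 0.5 kcal/mol; the nearer estimate is the class's.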